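The reactant `C[N:2]([N:3]=[O:9])[CH:5]=O` carries three groups on the nitrogen N2: a methyl group, a nitroso group made of N3 and O9, and a formyl group whose carbon is C5. C5 bears a hydrogen and a carbonyl oxygen that takes no part in the change. In the product `C/[N:2]=[N:3]/[O:9][CH:5]=O` the formyl group has moved. N2-C5 breaks and C5-O9 forms, so the formyl carbon ends on the oxygen that was the outer end of the nitroso group. As drawn, N2-N3 rises to a double bond and N3-O9 drops to a single bond. The reacting atoms N2, N3, O9 and C5 close a ring of four atoms at the transition state.

A forecast made from the structures alone deserves a short account. The forecaster pictured O9 as the attacking end and C5 as the site of attack, made receptive by its carbonyl oxygen. It reasoned that the oxygen would bind to the carbon first, and that the link to N2 would give way only once the new bond was largely there. The forecaster thought that no intermediate would appear, so the whole migration should run as a single concerted event. The cost of the small ring and of disturbing the amide linkage was expected to be set against the gain of the new carbon-oxygen bond and the nitrogen-nitrogen double bond. From this balance the forecaster inferred a barrier that heating could overcome, and it thought that the transition state would lie midway along the path.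

Two conventions are needed for what comes next. For the energies, unless something else is named, an energy here is an electronic energy at B3LYP-D3(BJ)/def2-SVP in the gas phase, and a barrier is counted from the minimum at the reactant end of the path. For the bonding, bond orders are Wiberg bond orders in the IAO basis and charges are IAO charges.

The thing to look at in the opening part of the path is the distance between the formyl carbon and the nitroso oxygen, set beside the amide link: at 1% of the stretch of the path in which the bonds change the electronic energy at B3LYP-D3(BJ)/def2-SVP in the gas phase is 8.5 kcal/mol above the minimum at the reactant end of the path, with C5-O9 at 2.48 Å (bond order 0.03), N2-C5 at 1.43 Å (0.98). Where does the top of the path lie? The transition state lies at 50% of the stretch of the path in which the bonds change. The climb to it is a barrier in electronic energy above the minimum at the reactant end of the path at B3LYP-D3(BJ)/def2-SVP in the gas phase that comes to 29.3 kcal/mol. A single-point refinement on the same geometries yields a barrier in electronic energy above the minimum at the reactant end of the path at ωB97M-V/def2-TZVP//B3LYP-D3(BJ)/def2-SVP in the gas phase that comes to 27.9 kcal/mol. On the height, the blind forecast of 30.0 kcal/mol for the barrier in electronic energy above the minimum at the reactant end of the path at B3LYP-D3(BJ)/def2-SVP in the gas phase came out 0.7 kcal/mol too high, which counts as a hit. The blind forecast that the transition state would be central holds: judged by how far the bond changes have come, the transition state is central.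

How the two bonds at C5 share the motion is the next matter. C5-O9 is half changed at 52% of the stretch of the path in which the bonds change, and N2-C5 is half changed at 48% of that stretch. As to the sequence, the blind forecast that C5-O9 would change before N2-C5 along the path stays open: the calculation does not settle it. Concerning the course of the path as a whole, the forecast that the path would run in one stage holds: along the path the bonds change in one stage.

What remains is the product end, where the same two distances at the formyl carbon are the ones to inspect: at 100% of the stretch of the path in which the bonds change the electronic energy at B3LYP-D3(BJ)/def2-SVP in the gas phase is 11.7 kcal/mol above the minimum at the reactant end of the path, with C5-O9 at 1.40 Å (bond order 0.94), N2-C5 at 2.44 Å (0.04).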